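`C[C:1]#[N+:5][C-:9](Oc1ccccc1)[CH:8]=[CH2:4]`

What happens to the barrier of this ring closure when the methoxy group on C9 is replaced by a phenoxy group? The phenoxy member runs as `C[C:1]#[N+:5][C-:9](Oc1ccccc1)[CH:8]=[CH2:4]>>C[C:1]1=[N:5][C:9](Oc2ccccc2)=[CH:8][CH2:4]1`, the methoxy member as `CO[C-:9]([CH:8]=[CH2:4])[N+:5]#[C:1]C>>CO[C:9]1=[CH:8][CH2:4][C:1](C)=[N:5]1`. Each product holds a five-membered ring. The open chain runs from C1 through N5, C9 and C8 to C4, and its two ends meet: C1-C4 forms. In the same step C9-C8 rises to a double bond, C8-C4 drops to a single bond and C1-N5 drops from a triple to a double bond. The exchanged group is bound to C9 through its oxygen, and that oxygen stays in both members; what is attached to it is a methyl group in one and a phenyl ring in the other. C9 is an end of C9-C8 and of C9-N5, both bonds that change (C9-N5, drawn single on both sides, changes only in its computed bond order). It is neither end of the new bond: one atom lies between C9 and each end, N5 on the way to C1 and C8 on the way to C4. How large is the effect on the barrier? And what happens at C1-C4 and at the end of the step?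

For the energies, unless something else is named, an energy here is an electronic energy at ωB97M-V/def2-TZVP on geometries from B3LYP-D3(BJ)/def2-SVP in the gas phase, and a barrier is counted from the reactant at its lowest located minimum. With the exchange of the group, from the methoxy member to the phenoxy member the barrier in electronic energy above the reactant at its lowest located minimum at ωB97M-V/def2-TZVP//B3LYP-D3(BJ)/def2-SVP in the gas phase goes up by 1.3 kcal/mol, from 7.8 kcal/mol to 9.1 kcal/mol.

Now the transition states. By bond order is meant the Wiberg bond order in the IAO basis, by charge the IAO charge, at B3LYP-D3(BJ)/def2-SVP. Where on the path does each saddle point stand? In the calculation, the transition state is early in both members. The new bond comes next: how long is C1-C4 at each saddle point, and what charge do its two carbons carry? Here the two members are about the same in the C1-C4 distance, the charge on C1 and the charge on C4, all at the transition state. Where does each step end? For the two closed rings, the reaction energy in electronic energy between the separate, relaxed molecules of the two sides at ωB97M-V/def2-TZVP//B3LYP-D3(BJ)/def2-SVP in the gas phase for the phenoxy member, -52.5 kcal/mol, is higher than that for the methoxy member, -54.4 kcal/mol. The barriers can be set side by side once more: the barrier in electronic energy above the reactant at its lowest located minimum at B3LYP-D3(BJ)/def2-SVP in the gas phase for the phenoxy member, 11.6 kcal/mol, is higher than that for the methoxy member, 10.1 kcal/mol.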